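We begin at the reactant end of the path, where the atoms stand as the left-hand structure draws them. Here is the step on our board: `C[C:5]#[N+:1][N-:4]/[C:7](C)=[C:10](/C(=O)C(F)(F)F)[CH3:6]>>C/[CH:5]=[N:1]/[N:4]=[C:7](/C)[C:10](C(=O)C(F)(F)F)=[CH2:6]`. The step drawn here, read from left to right, is a [1,6] shift of hydrogen from a methyl group, cis to the dipole on the far carbon of the vinyl group, to the nitrile carbon of an N-vinyl nitrile imine, giving an azine. This shift is one of two rival steps of this nitrile imine, and this calculation does not show it to beat the other, ring closure to a 4H-pyrazole.

Let us read the left side atom by atom. C5 is the nitrile carbon: it carries a methyl group and is joined to N1 by a triple bond. N1 bears the formal positive charge, and its neighbour N4 bears the formal negative charge. From N4 a single bond runs to C7, which carries another methyl group and a double bond to C10. C10 holds a ketone carbonyl capped by a trifluoromethyl group, and it holds the methyl carbon C6. H6 is one of the three hydrogens on C6.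

Now the right side. The former H6 stands on C5, and C6 has become a methylene end. Counting what the drawing asks of us, one bond forms, H6-C5, and one breaks, H6-C6. The drawing changes further bonds as well: C6-C10 rises to a double bond, C7-N4 rises to a double bond, and C10-C7 drops to a single bond. N1-C5 is drawn double on the right, where the left has it triple. Along the chain from C6 to C5 we count four atoms between them: C10, C7, N4 and N1.

Two conventions go on the board now. Here the level is B3LYP-D3(BJ)/def2-SVP in the gas phase, energies are told in electronic energy and a barrier is measured from the minimum at the reactant end of the path, save where something else is named. By bond order is meant the Wiberg bond order in the IAO basis, by charge the IAO charge.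

Our eye goes to H6, with C5 on one side and C6 on the other. Along the computed path, the point at 6% of the stretch of the path in which the bonds change has an electronic energy at B3LYP-D3(BJ)/def2-SVP in the gas phase of 11.2 kcal/mol above the minimum at the reactant end of the path, with 1.93 Å for H6-C5 (bond order 0.06), 1.11 Å for H6-C6 (0.89).

Where does the transition state lie? The transition state comes at 49% of the stretch of the path in which the bonds change.

How high is that transition state? The calculation finds a barrier of 21.2 kcal/mol in electronic energy above the minimum at the reactant end of the path at B3LYP-D3(BJ)/def2-SVP in the gas phase. Beside it stands a barrier of 24.2 kcal/mol in electronic energy above the minimum at the reactant end of the path at ωB97M-V/def2-TZVP//B3LYP-D3(BJ)/def2-SVP in the gas phase.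

How far have H6-C5 and H6-C6 moved in bond order at that point? At the transition state the two forming and breaking bonds stand, on average, at 46% of their change in bond order; under 40% counts as early and over 60% as late, so it is central; the per cent of the stretch measures something else, the place on the way. The path runs in one stage.

Beyond the transition state we return to H6, with C5 and C6 on either hand. The computed path has it that the point at 92% of the stretch of the path in which the bonds change has an electronic energy at B3LYP-D3(BJ)/def2-SVP in the gas phase of 9.1 kcal/mol above the minimum at the reactant end of the path, with 1.11 Å for H6-C5 (bond order 0.86), 1.94 Å for H6-C6 (0.06).

From the point at 92% of that stretch the energy has 29.6 kcal/mol yet to fall to the minimum at the product end of the path. The step has a reaction energy of -20.5 kcal/mol in electronic energy between the minima at the two ends of the path at B3LYP-D3(BJ)/def2-SVP in the gas phase.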